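`c12[C@H](C[N:5](Cc1c(OCCC1CCCCC1)ccc2)C)O.[Br:1][CH2:6]C=C`

Two bonds are at issue, N5-C6 and C6-Br1, in the reaction as drawn: `c12[C@H](C[N:5](Cc1c(OCCC1CCCCC1)ccc2)C)O.[Br:1][CH2:6]C=C>>C=C[CH2:6][N@+:5]1(C)Cc2c(OCCC3CCCCC3)cccc2[C@@H](O)C1.[Br-:1]`. N5-C6 forms and C6-Br1 breaks. The step is a halide displacement at carbon by a tertiary amine.

Which groups sit on or next to the reacting atoms? N5 is the ring nitrogen of the substrate, and it bears a methyl group and two ring methylene carbons. C6 is a methylene carbon that bears Br1 and a vinyl group. Further out, the substrate has a ring of six atoms fused to a benzene ring. That ring of six carries a hydroxyl group on one carbon, and the benzene ring carries an ether chain that ends in a cyclohexane ring. In the product, N5 has four bonds to carbon and a formal positive charge, and Br1 stands alone as bromide.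

What, then, do the two bonds look like at the saddle point? The computed structure has N5-C6 measuring 2.00 Å and C6-Br1 at 2.57 Å at the saddle point. For comparison, the calculation yields C6-Br1 of length 1.96 Å at the reactant end of the path and N5-C6 measuring 1.52 Å at the end of the path.

How much bonding do these two contacts carry? For this question, the charges and the Wiberg bond orders come from GFN2-xTB. The saddle point shows an N5-C6 bond order of 0.35 at the saddle beside a C6-Br1 bond order of 0.44.

Which partner gives electrons, and which receives them? In the calculation, the substrate has given up charge at the saddle point, and the allyl bromide has taken up charge at the saddle point.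

How high is the barrier for this step? Now the energy: the zero is the two partners' complex, with gas-phase free energy (low modes treated after Grimme, 298 K, 1 atm), unless noted. Both geometries and energies were produced by the neural network potential OrbMol v2. For the attack of N5 on C6 with loss of Br1, the computed free energy profile has a barrier that comes to 25.7 kcal/mol. The barrier comes from one starting conformer. The potential imitates ωB97M-V in def2-TZVPD.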